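`C/[N+:7]([CH2-:6])=[CH:5]/[C:2](C)=O.CN(C)[CH:9]=[CH2:4]`

An acetyl group sits on C5 and a methyl group on N7 of one reactant, and a dimethylamino group sits on C9 of the other: `C/[N+:7]([CH2-:6])=[CH:5]/[C:2](C)=O.CN(C)[CH:9]=[CH2:4]>>CN(C)[C@H:9]1[CH2:6][N:7](C)[C@H:5]([C:2](C)=O)[CH2:4]1`. The step drawn here, read from left to right, is a 1,3-dipolar cycloaddition of an azomethine ylide to an alkene. The ylide `[CH2-:6]/[N+:7](C)=[CH:5]\[C:2](C)=O` has the three-atom chain C5, N7, C6. N7 bears the formal positive charge and is double-bonded to C5, which also carries one hydrogen, while C6 is a methylene end with the formal negative charge. The alkene `[CH2:4]=[CH:9]N(C)C` has its double bond between C9 and C4: C9 bears one hydrogen and the dimethylamino nitrogen, and C4 is a methylene end. Two bonds form. C5-C4 joins the acetyl-bearing carbon of the ylide to the methylene end of the alkene, and C6-C9 joins the methylene end of the ylide to the amino-bearing carbon of the alkene. C4-C9 and C5-N7 each drop to a single bond. The product `C[C:2](=O)[C@@H:5]1[CH2:4][C@@H:9](N(C)C)[CH2:6][N:7]1C` contains a new five-membered ring with an uncharged nitrogen, N7, that keeps its methyl group; C5 and C9 are now ring carbons bearing the acetyl and dimethylamino groups, and C4 and C6 are ring methylene groups. The geometries come from B3LYP-D3(BJ)/def2-SVP; the barriers, electronic energies in the gas phase, count from the separated molecules. This step's numbers are for its endo transition state. Between B3LYP/def2-SVP and B3LYP-D3(BJ)/def2-SVP this step's barrier moves by -10.2 kcal/mol: from 19.5 kcal/mol to 9.3 kcal/mol. In its class 170 steps are computed alike, median move -9.2 kcal/mol; eight of ten moves range from -10.6 kcal/mol to -7.5 kcal/mol: this step lies inside that span. On a next step computed alike the B3LYP/def2-SVP barrier and the class's median together estimate the barrier that B3LYP-D3(BJ)/def2-SVP would give, allowance 1.7 kcal/mol: in eight of ten cases or more a counted step stayed within the allowance. Left as they are, this step's two barriers are 10.2 kcal/mol apart; adding the median gives 10.3 kcal/mol and leaves 1.0 kcal/mol: within the allowance. This step is itself among the 170 steps counted.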